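`Cl[C:7]1=[CH:2][CH:1]=[CH:8]C1.FC[CH:9]=[O:6]>>FC[C@@H:9]1[C@@H:8]2C[C@@:7](Cl)([CH:2]=[CH:1]2)[O:6]1`

`Cl[C:7]1=[CH:2][CH:1]=[CH:8]C1.c1coc(C[CH:9]=[O:6])n1>>Cl[C@@:7]12C[C@@H:8]([CH:1]=[CH:2]1)[C@H:9](Cc1ncco1)[O:6]2`

The two reactions shown share their class: either one, taken from left to right as drawn, is a hetero-Diels-Alder reaction of a diene with a heterodienophile.

Same in both: the left-hand side holds one diene, a five-membered ring with chlorine on C7, double bonds between C7 and C2 and between C1 and C8, and a methylene linking C8 back to C7. Its partner in both is an aldehyde, with C9 double-bonded to O6 and a methylene on C9. Right-hand side, also in both: a single bicyclic molecule. C8-C9 and C7-O6 form. C2-C7, C8-C1 and C9-O6 each drop to a single bond, so those three double bonds are gone, and C1-C2 rises to a double bond. C7, C2, C1, C8, C9 and O6 now make a six-membered ring, bridged across C7 and C8 by the old ring methylene.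

The one change is the group on the aldehyde's methylene. In the fluoro member it is a fluorine atom; in the oxazol-2-yl member, an oxazole ring bound through the carbon between its oxygen and nitrogen. On both sides that group sits on the methylene attached to C9, so one carbon stands between it and C9, and the group is neither on nor next to an atom whose bonds change.

The structures of reactants and products were optimised once, at B3LYP-D3(BJ)/def2-SVP, and both levels use them; lower means more negative or less positive, and a lower member is named only where the two differ by more than 1.0 kcal/mol; only the level changes; the reaction energies stay electronic and in the gas phase; right-hand side less left-hand side, taken between the separate, relaxed molecules of the two sides: that is either member's reaction energy.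

The fluoro member has a reaction energy of -6.2 kcal/mol at B3LYP/def2-SVP, the oxazol-2-yl member one of -3.9 kcal/mol; the fluoro member's reaction energy is the lower of the two, by 2.3 kcal/mol.

The fluoro member's reaction energy at B3LYP-D3(BJ)/def2-SVP amounts to -12.9 kcal/mol, the oxazol-2-yl member's to -11.5 kcal/mol: a difference of 1.4 kcal/mol, and the fluoro member lies lower.

The oxazol-2-yl member's reaction energy less the fluoro member's equals the energy of an exchange on paper, in which the oxazol-2-yl member's reaction runs forwards and the fluoro member's backwards.

The step from B3LYP/def2-SVP to B3LYP-D3(BJ)/def2-SVP changes the reaction energy of the fluoro member by -6.7 kcal/mol and that of the oxazol-2-yl member by -7.6 kcal/mol; the difference between the two changes by 0.9 kcal/mol, from +2.3 kcal/mol to +1.4 kcal/mol.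

In this class, where 1,499 pairs of 1,358 reactions are counted, a reaction energy shifts by 6.8 kcal/mol in the median, a difference by 0.4 kcal/mol (sizes only); eight in ten differences change by 1.3 kcal/mol at most; ranking is possible at B3LYP/def2-SVP for 1,148 pairs: at B3LYP-D3(BJ)/def2-SVP the ranking comes out the same in 1,013, opposite in 6, too close to call in 129; this pair was itself counted for the class.

Given a further pair from this class, the difference at B3LYP-D3(BJ)/def2-SVP can be put equal to the one at B3LYP/def2-SVP, a rule that is off by 1.3 kcal/mol or less eight times out of ten; the lower member stays the lower in 1,013 of 1,148 pairs that can be ranked; single reaction energies are shifted at least twice as much, 6.8 kcal/mol against 0.4 kcal/mol in the median; the 1.3 kcal/mol reflects how the differences scatter, not how accurate either level is.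

The rule, applied to this pair, misses by 0.9 kcal/mol, within the 1.3 kcal/mol allowed; at B3LYP/def2-SVP as at B3LYP-D3(BJ)/def2-SVP, the lower reaction energy belongs to the fluoro member.

How often such an estimate holds was counted on some computed cases of the class; for further cases it may hold less often.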